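`FC(F)(F)c1ccc([C@H:8]([CH:4]=[CH2:2])[S:9][C:5]#[N:3])cc1`

The ring to keep in view at the transition state has six atoms, running C8, C4, C2, N3, C5, S9 and back to C8. The reaction as drawn: `FC(F)(F)c1ccc([C@H:8]([CH:4]=[CH2:2])[S:9][C:5]#[N:3])cc1>>FC(F)(F)c1ccc(/[CH:8]=[CH:4]/[CH2:2][N:3]=[C:5]=[S:9])cc1`. There is one reactant and one product, and the reactant simply reorganises. In the reactant, C8 is a stereogenic carbon carrying one hydrogen and three groups: a benzene ring, a vinyl group made of C4 and C2, and the sulfur S9. The benzene ring has a trifluoromethyl group at the position opposite C8. S9 holds the cyano group, with C5 bonded to S9 and triple-bonded to the nitrogen N3. C2 is the methylene end of the vinyl group. At two places in the ring a sigma bond changes: a new bond, N3-C2, forms, and S9-C8 breaks. Along the rest of the ring, C8-C4 rises to a double bond, C4-C2 drops to a single bond, C5-S9 rises to a double bond, and N3-C5, triple in the reactant, is drawn double in the product. In the product, S9 is a terminal sulfur bonded to C5 alone, C2 bears N3 and two hydrogens, and C8 keeps its hydrogen and benzene ring on a new double bond drawn (E).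

The numbers of 35 reactions of our own computing, each, as drawn, a [3,3]-sigmatropic rearrangement of an allylic cyanate or thiocyanate to an isocyanate or isothiocyanate, stand together on a card (a summary in numbers, counted over reactions of one class) of this reaction's class; they all start from an allyl thiocyanate; the card takes, of each reaction, the path that forms the new stereogenic double bond in the (E) form. The level is ωB97M-V/def2-TZVP//B3LYP-D3(BJ)/def2-SVP in the gas phase, the energies are electronic, and a barrier counts from the minimum at the reactant end of the path. With 22.8 kcal/mol as their median, eight of ten of the card's barriers fall between 22.5 kcal/mol and 25.4 kcal/mol. On its own members, one left out at a time, the card's estimate errs by 1.0 kcal/mol on the mean and stays within two kcal/mol for 74% of them. Without this reaction in the count the card's median, its estimate, is 22.8 kcal/mol. Calculated, this reaction's barrier is 22.7 kcal/mol. Against the card's middle eight tenths this barrier lies inside the span. The estimate is 0.1 kcal/mol too high; this miss is smaller than the card's mean error, 1.0 kcal/mol. At the saddle point, N3-C2 measures 2.16 Å to 2.25 Å in eight of ten of the card's reactions, 2.24 Å by the card's estimate and 2.24 Å in the calculation; S9-C8 measures 2.60 Å to 2.69 Å in eight of ten of the card's reactions, 2.65 Å by the card's estimate and 2.66 Å in the calculation.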